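`C[C:7]#[N+:5][O-:1].CC(=O)C1=CC(=O)[CH:8]=[CH:2]C1=O`

Two new bonds have to be made: C7-C2 forms between the carbon end of `C[C:7]#[N+:5][O-:1]` and one ring carbon of `CC(=O)C1=CC(=O)[CH:8]=[CH:2]C1=O`, and O1-C8 forms between the oxygen end and the neighbouring ring carbon. In the drawn structures the triple bond C7-N5 drops to a double bond, and the double bond C2-C8 drops to a single bond. C2 and C8 are the two hydrogen-bearing carbons of the unsubstituted double bond in the six-membered ring, each next to a ring carbonyl group; the acetyl group stands on the other ring double bond, which stays as drawn. The product `CC(=O)C1=CC(=O)[C@@H:8]2[O:1][N:5]=[C:7](C)[C@@H:2]2C1=O` carries a new five-membered ring fused to the old six-membered one along C2-C8. At the saddle point the reacting atoms O1, N5, C7, C2 and C8 form a ring of five atoms. The saddle point and the minima on both sides were optimised at B3LYP-D3(BJ)/def2-SVP, and every other level enters as a single point on those structures. How high is the barrier, and how far does its value depend on the level that is named with it? A convention comes before the energies: unless something else is named, an energy here is an electronic energy at B3LYP-D3(BJ)/def2-SVP in the gas phase, and a barrier is counted from the separated molecules. The geometry's own level yields a 3.2 kcal/mol barrier in electronic energy above the separated molecules at B3LYP-D3(BJ)/def2-SVP in the gas phase, and the addition comes with a -34.2 kcal/mol reaction energy in electronic energy between the separate, relaxed molecules of the two sides at B3LYP-D3(BJ)/def2-SVP in the gas phase. With the basis set kept, the next level returns a 2.6 kcal/mol barrier in electronic energy above the separated molecules at PBE0-D3(BJ)/def2-SVP//B3LYP-D3(BJ)/def2-SVP in the gas phase. Against the starting value, going from B3LYP-D3(BJ)/def2-SVP to PBE0-D3(BJ)/def2-SVP//B3LYP-D3(BJ)/def2-SVP, in electronic energy in the gas phase, moves the barrier, counted from the separated molecules, by 0.5 kcal/mol, which counts as about the same. A third level with this basis set has a 6.8 kcal/mol barrier in electronic energy above the separated molecules at ωB97X-D/def2-SVP//B3LYP-D3(BJ)/def2-SVP in the gas phase. In this case going from B3LYP-D3(BJ)/def2-SVP to ωB97X-D/def2-SVP//B3LYP-D3(BJ)/def2-SVP, in electronic energy in the gas phase, raises the barrier, counted from the separated molecules, by 3.7 kcal/mol. Two further levels share one functional in two basis sets. One of them leads to a 7.2 kcal/mol barrier in electronic energy above the separated molecules at M06-2X/6-31G(d)//B3LYP-D3(BJ)/def2-SVP in the gas phase, and going from B3LYP-D3(BJ)/def2-SVP to M06-2X/6-31G(d)//B3LYP-D3(BJ)/def2-SVP, in electronic energy in the gas phase, raises the barrier, counted from the separated molecules, by 4.1 kcal/mol. Its partner produces an 8.8 kcal/mol barrier in electronic energy above the separated molecules at M06-2X/6-311+G(d,p)//B3LYP-D3(BJ)/def2-SVP in the gas phase, and going from B3LYP-D3(BJ)/def2-SVP to M06-2X/6-311+G(d,p)//B3LYP-D3(BJ)/def2-SVP, in electronic energy in the gas phase, raises the barrier, counted from the separated molecules, by 5.7 kcal/mol. Outside that comparison, ωB97M-V/def2-TZVP, which benchmarks usually find more accurate, gives this step a reaction energy of -41.8 kcal/mol on the same geometries. ωB97M-V/def2-TZVP also gives this step a barrier of 7.8 kcal/mol, though there it is not clearly the better level.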